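`O=c1o[cH:4][cH:3][cH:8][cH:5]1.CC/[CH:1]=[CH:7]\C>>CC[C@@H:1]1[C@H:5]2C(=O)O[C@H:4]([CH:3]=[CH:8]2)[C@@H:7]1C`

`O=c1o[cH:4][cH:3][cH:8][cH:5]1.CO/[CH:1]=[CH:7]\C>>CO[C@H:1]1[C@@H:5]2C(=O)O[C@@H:4]([CH:3]=[CH:8]2)[C@H:7]1C`

Read from left to right, both reactions drawn here are of one class: each is a Diels-Alder reaction of a 2-pyrone with an alkene.

Same in both: the pyrone, a six-membered ring of five carbons and one oxygen, with a carbonyl group on the ring carbon next to that oxygen. Going round from the carbonyl carbon: C5, C8, C3, C4, then the ring oxygen. Its partner in each case is an open-chain alkene, C1 double-bonded to C7, with a methyl group on C7 in both the ethyl member and the methoxy member. Two bonds form, C5-C1 and C4-C7, and they tie the two alkene carbons to the two ends of the pyrone's diene stretch. No bond breaks. In the ring, C5-C8 and C3-C4 each drop to a single bond, while C8-C3 rises to a double bond. C1-C7 drops to a single bond.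

The one change is on C1: an ethyl group in the ethyl member, a methoxy group, attached through its oxygen, in the methoxy member. C1 gains a bond, so the varied group stands directly on a reacting atom. Each product is a bicyclic lactone with C4 and C5 as bridgeheads, joined by three two-atom bridges: C8-C3, C1-C7, and the ring oxygen with the carbonyl carbon.

No structure is optimised anew in the solvent model: the geometries are the gas-phase ones; two barriers that lie 1.0 kcal/mol or less apart count as too close to call; a barrier means, for both members, the height above the separated molecules; the kind of energy and the level stay the same throughout: electronic energy, at B3LYP-D3(BJ)/def2-SVP.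

In the gas phase, the ethyl member has a barrier of 16.3 kcal/mol and the methoxy member one of 13.5 kcal/mol: the methoxy member has the lower barrier, by 2.8 kcal/mol.

In a conductor-like polarizable continuum model of toluene the barrier is 16.2 kcal/mol for the ethyl member and 13.0 kcal/mol for the methoxy member, a gap of 3.2 kcal/mol with the methoxy member as the lower.

The change from the gas phase to the conductor-like model of toluene moves the ethyl member's barrier by -0.1 kcal/mol and the methoxy member's by -0.5 kcal/mol; with its sign, as the methoxy member's barrier less the ethyl member's, the gap reads -2.8 kcal/mol and then -3.2 kcal/mol: a move of 0.4 kcal/mol.

With 183 pairs of 132 reactions of this class counted, by size, the median move is 0.3 kcal/mol for a barrier and 0.3 kcal/mol for a gap, and eight gaps of ten move by 0.6 kcal/mol or less; where the gap is called in the gas phase, in 132 pairs, the order holds in the conductor-like model of toluene in 124, turns in none and is too close to call in 8; this pair is among those counted.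

Turning to a further pair of the class, the estimate of the gap in the conductor-like model of toluene is the gap in the gas phase, to within 0.6 kcal/mol in eight cases of ten; a single barrier moves no further here than a gap: 0.3 kcal/mol in the median against 0.3 kcal/mol; none of these numbers says how accurate the continuum model is.

For this pair the gap's move is 0.4 kcal/mol: within the 0.6 kcal/mol that covers eight cases of ten; the methoxy member has the lower barrier in the gas phase and in the conductor-like model of toluene alike: the order holds.

How often such an estimate holds was counted on some computed cases of the class; for further cases it may hold less often.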